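On seeing the structures, the forecaster thought of a shift of the alkynyl group along the ketene chain, and we start there too. Let us put the reactant on the board, `C#[C:7][C:2](C)(OC)[CH:6]=[C:3]=[O:1]`, and beside it the product, `C#[C:7][C:3](=[O:1])/[CH:6]=[C:2](\C)OC`. C2 is the quaternary carbon: it carries a methyl group, a methoxy group, the alkynyl carbon C7 and the chain carbon C6. C6 is joined to C3, the ketene carbon, and C3 bears O1. In the product C7 sits on C3. So C2-C7 breaks and C3-C7 forms, while C2-C6 rises to a double bond and C3-C6 drops to a single bond.

The forecaster pictured C7 bridging C2 and C3 over C6 in a single migration. It reasoned that C3 would accept the incoming carbon readily, and that O1 could take up negative charge on the carbonyl side. The forecaster argued that C2 would turn positive as its bond to C7 stretches, and that the methoxy lone pair should stabilise this, with the methyl group expected to help as well. The alkynyl carbon was thought to be a good migrating group, since it could carry some negative charge while bridging. The forecaster concluded that such a polar and stabilised transition state should need a barrier below that of an unassisted alkyl shift. It reasoned further that the conjugated product should be the more stable side, so that the transition state would not be late. The forecaster assumed that bridging would keep both partial bonds long, with the breaking bond expected to be somewhat shorter than the forming one. As to position along the path, its guess was a central transition state.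

Now we turn to the calculation. Four of the five labelled atoms, C2, C6, C3 and C7, form the ring at the saddle point, and O1 stands outside it. We look at the new bond: the optimised saddle point has C3-C7 measuring 1.69 Å at the transition state. For this distance, the forecast of 2.20 Å for C3-C7 is 0.51 Å longer than the calculated value. Next we ask about the bond that is given up, and here the structure shows C2-C7 measuring 1.89 Å. The forecast of 2.00 Å for C2-C7 is 0.11 Å longer than the calculated value and counts as a hit. The guess that the breaking bond would be shorter than the forming one, however, does not hold. The vibration that carries the system over the saddle point is a single imaginary frequency of 549i cm-1.

How far have the two bonds come? One convention is needed on the board beforehand: bond orders are Wiberg bond orders in the IAO basis and charges are IAO charges, at B3LYP-D3(BJ)/def2-SVP. With that in place, C3-C7 stands at 65% of its change in bond order at the transition state, and C2-C7 stands at 53% of its change in bond order. We write the average underneath: the two forming and breaking bonds have made 59% of their change in bond order on average. On where the saddle point lies, the blind forecast that the transition state would be central holds: this is a central transition state.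

What remains is the height, and we fix how we count energies: unless something else is named, an energy here is an electronic energy at M06-2X/def2-TZVP on geometries from B3LYP-D3(BJ)/def2-SVP in the gas phase, and a barrier is counted from the minimum at the reactant end of the path. From one end of the path to the other we find a -7.7 kcal/mol reaction energy in electronic energy between the minima at the two ends of the path at M06-2X/def2-TZVP//B3LYP-D3(BJ)/def2-SVP in the gas phase. The climb itself is a barrier in electronic energy above the minimum at the reactant end of the path at M06-2X/def2-TZVP//B3LYP-D3(BJ)/def2-SVP in the gas phase that comes to 52.3 kcal/mol. Against this number, the blind forecast of 23.0 kcal/mol for the barrier in electronic energy above the minimum at the reactant end of the path at M06-2X/def2-TZVP//B3LYP-D3(BJ)/def2-SVP in the gas phase lies 29.3 kcal/mol under the calculated value.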